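`Fc1ccccc1[C:8]#[N+:7][S-:9].C[C:3]#[C:4]CO>>C[c:3]1[s:9][n:7][c:8](-c2ccccc2F)[c:4]1CO`

`Clc1ccc([C:8]#[N+:7][S-:9])cc1.C[C:3]#[C:4]CO>>C[c:3]1[s:9][n:7][c:8](-c2ccc(Cl)cc2)[c:4]1CO`

One class holds both reactions shown: taken from left to right as drawn, either one is a 1,3-dipolar cycloaddition of a nitrile sulfide to an alkyne.

The 2-fluorophenyl member and the 4-chlorophenyl member have the same alkyne on the left-hand side, `C[C:3]#[C:4]CO`, with a methyl group on C3 and a hydroxymethyl group on C4. The other left-hand partner is a nitrile sulfide with the chain C8, N7, S9: `Fc1ccccc1[C:8]#[N+:7][S-:9]` in the 2-fluorophenyl member and `Clc1ccc([C:8]#[N+:7][S-:9])cc1` in the 4-chlorophenyl member. N7 carries a formal positive charge and S9 a formal negative charge; C8-N7 is drawn as a triple bond, as is C4-C3 in the alkyne. The right-hand side of each reaction is a single molecule without formal charges: `C[c:3]1[s:9][n:7][c:8](-c2ccccc2F)[c:4]1CO` in the 2-fluorophenyl member and `C[c:3]1[s:9][n:7][c:8](-c2ccc(Cl)cc2)[c:4]1CO` in the 4-chlorophenyl member. Its new ring is five-membered and holds one sulfur atom and one nitrogen atom. In both members the new bonds are C8-C4 and S9-C3, and they close the ring C3, S9, N7, C8, C4. No bonded pair of atoms is separated, but the triple bonds C8-N7 and C4-C3 are gone, and both atom pairs stand as ring bonds on the right-hand side. The group that varies sits directly on C8, an atom whose bonds change, on both sides of each reaction. It is a 2-fluorophenyl group in the 2-fluorophenyl member and a 4-chlorophenyl group in the 4-chlorophenyl member. The fluorine stands on the aryl carbon next to the one attached to C8, and the chlorine on the aryl carbon opposite that attachment.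

Neither the kind of energy nor the medium changes: each number is an electronic reaction energy in the gas phase; lower means more negative or less positive, and a lower member is named only where the two differ by more than 1.0 kcal/mol; the four numbers rest on the structures optimised at B3LYP-D3(BJ)/def2-SVP; right-hand side less left-hand side, taken between the separate, relaxed molecules of the two sides: that is either member's reaction energy.

Taken at B3LYP-D3(BJ)/def2-SVP, the reaction energy is -80.4 kcal/mol in the 2-fluorophenyl member's case and -79.5 kcal/mol in the 4-chlorophenyl member's, 0.9 kcal/mol from each other: no lower member is named.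

At ωB97M-V/def2-TZVP the 2-fluorophenyl member shows a reaction energy of -87.2 kcal/mol, the 4-chlorophenyl member one of -85.7 kcal/mol: a difference of 1.5 kcal/mol, and the 2-fluorophenyl member lies lower.

The difference, the 4-chlorophenyl member's reaction energy less the 2-fluorophenyl member's, is what a formal exchange would cost or give: the 4-chlorophenyl member's reaction forwards together with the 2-fluorophenyl member's backwards.

The 2-fluorophenyl member's reaction energy shifts by -6.8 kcal/mol between B3LYP-D3(BJ)/def2-SVP and ωB97M-V/def2-TZVP; the 4-chlorophenyl member's shifts by -6.2 kcal/mol; that takes the difference from +0.9 kcal/mol to +1.5 kcal/mol: a change of 0.6 kcal/mol.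

In this class, where 434 pairs of 325 reactions are counted, signs aside, the median is 6.5 kcal/mol for a reaction energy's shift and 0.5 kcal/mol for a difference's change, and 1.1 kcal/mol bounds the change in eight pairs out of ten; a lower member is named at B3LYP-D3(BJ)/def2-SVP in 229 pairs; at ωB97M-V/def2-TZVP that member stays lower in 199, gives way in 6, and the call is too close in 24; the pairs counted for the class include this pair.

Looking ahead to the next pair of this class, take the difference at ωB97M-V/def2-TZVP to be its value at B3LYP-D3(BJ)/def2-SVP: within 1.1 kcal/mol of that value eight times out of ten; the ranking is kept in 199 of 229 ranked pairs; single reaction energies are shifted at least twice as much, 6.5 kcal/mol against 0.5 kcal/mol in the median; what is measured is the change of level, not the error of either level.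

For this pair the rule is off by 0.6 kcal/mol, a miss within the 1.1 kcal/mol that covers eight pairs in ten; at B3LYP-D3(BJ)/def2-SVP no lower member can be named, while at ωB97M-V/def2-TZVP the 2-fluorophenyl member lies lower.

How often such an estimate holds was counted on some computed cases of the class; for further cases it may hold less often.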